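Notes to self, the step as drawn: `C/[CH:1]=[CH:8]/[CH:6]=[CH:5]\[C:9](Cl)=[C:4]=O>>C[C@H:1]1[CH:8]=[CH:6][CH:5]=[C:9](Cl)[C:4]1=O`. As drawn, from left to right, this step is a six-electron ring closure of a dienylketene to a cyclohexa-2,4-dienone. Look at the two reacting ends. C1, the open end of the chain, carries a methyl group and one hydrogen. C4 is the ketene carbon, doubly bonded to oxygen, and its neighbour C9 carries the chlorine. The left side is one open-chain molecule with three carbon-carbon double bonds, and across the middle one the chain is drawn cis. The right side is again one molecule, a six-membered carbon ring. C4-C1 is the new bond, and it closes the ring. On the product side C4 is a ketone carbon, and C1 is a stereocentre as drawn. No bond breaks outright; the change lies in the double bonds. C8-C1 drops to a single bond, C5-C6 drops to a single bond, and C4-C9 drops to a single bond. C9-C5 rises to a double bond, and C6-C8 rises to a double bond. A reaction energy here is the product side's energy less the reactant side's, taken between the reactant and the product, each at its lowest located minimum; the level is B3LYP-D3(BJ)/def2-SVP in the gas phase, for geometries and harmonic frequencies too; throughout this class one molecule becomes another; each species counts as an ideal gas at 1 atm, 298.15 K. The correction of this step is +3.9 kcal/mol: its reaction energy is -30.8 kcal/mol in electronic energy and -26.9 kcal/mol in free energy. Of this correction +1.1 kcal/mol is zero-point energy and thermal enthalpy and +2.8 kcal/mol the entropy term. Whatever the class, over 14,077 computed steps in which one molecule becomes another, the largest with 26 non-hydrogen atoms, the median of the corrections is 0.0 kcal/mol and four in five fall between -1.7 kcal/mol and +2.8 kcal/mol; for a step whose class is not counted, that gives: the electronic reaction energy as it stands, margin 2.8 kcal/mol. Set apart as this class, 127 counted steps show a median correction of +3.4 kcal/mol, with +2.6 kcal/mol to +4.3 kcal/mol for four in five; the step told here stands inside that range. To estimate the reaction energy in free energy of a further step of this class, add 3.4 kcal/mol to its electronic reaction energy and allow 0.9 kcal/mol (how far that range reaches from its median); both margins are on the correction between the two kinds of energy, neither on the level's own error. This step by the coarser rule: -30.8 kcal/mol unchanged, against -26.9 kcal/mol from the calculation, a gap of 3.9 kcal/mol, outside that rule's margin of 2.8 kcal/mol. By the class's median, -30.8 kcal/mol plus 3.4 kcal/mol, the estimate for this step is -27.4 kcal/mol: a gap of 0.5 kcal/mol to the computed -26.9 kcal/mol, inside the class's margin of 0.9 kcal/mol; here the class's rule comes nearer.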